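`C=[C:8](N)[O:9][C:1](=[O:6])[N:4](C)C`

Let us start with what is on the board. C8 carries a methylene end, an amino group and the oxygen O9. O9 links C8 to the carbonyl carbon C1. C1 bears the carbonyl oxygen O6 and the nitrogen N4, and N4 carries two methyl groups. We write the whole reaction out before we say anything about it: `C=[C:8](N)[O:9][C:1](=[O:6])[N:4](C)C>>C=[C:8](N)[N:4](C)C.[O:6]=[C:1]=[O:9]`.

Now we read the changes off the two sides. On the left N4 is bonded to C1, and on the right it is bonded to C8. So N4-C8 forms, N4-C1 breaks and C8-O9 breaks. C1 leaves with O6 and O9 as carbon dioxide, and C1-O9 rises to a double bond. The other fragment keeps the methylene end and the amino group on C8, now with the dimethylamino group beside them. At the transition state four of the five labelled atoms form a ring, and C1-O6, which is drawn double on both sides and changes only in its computed bond order, lies outside it.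

What would one expect from these structures alone? The forecaster reasoned that the amino group and the oxygen on C8 would stabilise positive charge once C8-O9 loosened, but it was mistaken about the oxygen, which is O9 itself, the atom that leaves C8. It thought that O9 would take up the negative charge on the carbamate side. The forecaster judged that this separation of charge would be cheaper than pushing the lone pair of N4 onto C8. It expected C8-O9 to stretch first and N4-C1 to give way last. The forecaster argued that the carbamate fragment would release its nitrogen only once carbon dioxide could form. The forecaster pictured a path in two stages, with the loosening of C8-O9 and the transfer of nitrogen coming first and the loss of carbon dioxide coming second. It expected the transition state to be central between reactant and products. The forecaster reasoned that a four-centre shift in the gas phase would be expensive and that the stabilisation at C8 would lower the cost somewhat.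

Now we turn to the calculation. Barriers are counted from the minimum at the reactant end of the path; unless something else is named they are given in electronic energy, in the gas phase, at B3LYP-D3(BJ)/def2-SVP. Bond orders are Wiberg bond orders in the IAO basis.

We keep our eyes on three distances: the gap between N4 and C8, and the two bonds that must go, C8-O9 and N4-C1. Our first stop shows where these atoms stand. At 25% of the stretch of the path in which the bonds change the electronic energy at B3LYP-D3(BJ)/def2-SVP in the gas phase is 25.1 kcal/mol above the minimum at the reactant end of the path, with N4-C8 at 2.44 Å (bond order 0.02), C8-O9 at 1.40 Å (0.95), N4-C1 at 1.41 Å (0.99).

Next we look for the top of the climb. The transition state lies at 53% of the stretch of the path in which the bonds change. At that saddle point the calculation finds a barrier in electronic energy above the minimum at the reactant end of the path at B3LYP-D3(BJ)/def2-SVP in the gas phase that comes to 55.7 kcal/mol. Beside it stands a barrier in electronic energy above the minimum at the reactant end of the path at ωB97M-V/def2-TZVP//B3LYP-D3(BJ)/def2-SVP in the gas phase that comes to 54.5 kcal/mol. For the height of the climb, the blind forecast of 40.0 kcal/mol for the barrier in electronic energy above the minimum at the reactant end of the path at B3LYP-D3(BJ)/def2-SVP in the gas phase was 15.7 kcal/mol too low. Its place on the path is a separate question. The blind forecast that the transition state would be central does not hold: judged by how far the bond changes have come, the transition state is early.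

Then we ask about timing. Do the bonds change together, or one after the other? We take the three bonds in turn. C8-O9 reaches half of its change at 54% of the stretch of the path in which the bonds change, N4-C8 reaches half of its change at 57% of that stretch, and N4-C1 reaches half of its change at 72% of that stretch. On the sequence of the two breaking bonds, the blind forecast that C8-O9 would change before N4-C1 along the path has the numbers leaning in its favour: they put C8-O9 ahead, though not by enough on every measure for a firm call. The form of the whole path comes next: the forecast that the path would run in two stages does not hold: the path runs in one stage.

Past the saddle point we look at the same three distances once more. At 99% of the stretch of the path in which the bonds change the electronic energy at B3LYP-D3(BJ)/def2-SVP in the gas phase is 3.7 kcal/mol above the minimum at the reactant end of the path, with N4-C8 at 1.42 Å (bond order 1.05), C8-O9 at 2.61 Å (0.00), N4-C1 at 2.17 Å (0.17).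

The point at 99% of that stretch is not the path's end: its energy stands 9.4 kcal/mol above the minimum at the product end of the path. The calculation gives a -5.7 kcal/mol reaction energy in electronic energy between the minima at the two ends of the path at B3LYP-D3(BJ)/def2-SVP in the gas phase.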